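`C/[N+:5]([CH2-:4])=[CH:2]\c1ccc(F)cc1.Cl[C:9]#[CH:1]>>C[N:5]1[CH2:4][C:9](Cl)=[CH:1][C@@H:2]1c1ccc(F)cc1`

`C/[N+:5]([CH2-:4])=[CH:2]\[C:6](C)=O.Cl[C:9]#[CH:1]>>C[N:5]1[CH2:4][C:9](Cl)=[CH:1][C@@H:2]1[C:6](C)=O`

The two reactions shown share their class: either one, taken from left to right as drawn, is a 1,3-dipolar cycloaddition of an azomethine ylide to an alkyne.

The 4-fluorophenyl member and the acetyl member share the reacting framework and the alkyne partner. In each, the left-hand side holds two molecules. One is the ylide, in which N5 bears a formal positive charge and a double bond to C2, and C4 is a methylene end with a formal negative charge. The other is the alkyne, with a triple bond between C9, which bears chlorine, and C1, which bears hydrogen. The right-hand side of each is one molecule, with a five-membered ring of N5, C4, C9, C1 and C2 and no formal charges. Two bonds form, C2-C1 and C4-C9. The triple bond C1-C9 has become a double bond within the ring, and the C2-N5 bond drops to a single bond. The one group that changes from member to member stands on C2: a 4-fluorophenyl ring in the 4-fluorophenyl member, and an acetyl group, joined through its carbonyl carbon C6, in the acetyl member. On both sides of each reaction the group sits directly on C2, itself one of the atoms whose bonds change.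

The four numbers rest on the structures optimised in the gas phase; a difference of 1.0 kcal/mol or less is too close to call; above that, the lower reaction energy is the more negative or less positive one; only the medium changes; the reaction energies stay electronic and at B3LYP-D3(BJ)/def2-SVP; either member's reaction energy is a difference between the separate, relaxed molecules of the two sides: right-hand side less left-hand side. The reaction energies in the gas phase are -91.7 kcal/mol (the 4-fluorophenyl member) and -77.9 kcal/mol (the acetyl member), so that the 4-fluorophenyl member lies 13.8 kcal/mol lower. For the reaction energy in a conductor-like polarizable continuum model of toluene the calculation returns -89.8 kcal/mol for the 4-fluorophenyl member and -75.9 kcal/mol for the acetyl member; the two differ by 13.9 kcal/mol, with the 4-fluorophenyl member the lower. The difference, the acetyl member's reaction energy less the 4-fluorophenyl member's, is itself a reaction energy: that of a formal exchange, the acetyl member's reaction run forwards and the 4-fluorophenyl member's run backwards. On going from the gas phase to the conductor-like model of toluene the reaction energy of the 4-fluorophenyl member shifts by +1.9 kcal/mol, the one of the acetyl member by +2.0 kcal/mol: the difference goes from +13.8 kcal/mol to +13.9 kcal/mol, a change of 0.1 kcal/mol. For this class the count runs over 545 pairs, which draw on 374 reactions: signs aside, the median is 2.3 kcal/mol for a reaction energy's shift and 0.4 kcal/mol for a difference's change, and 0.8 kcal/mol bounds the change in eight pairs out of ten; a lower member is named in the gas phase in 468 pairs; in the conductor-like model of toluene that member stays lower in 462, gives way in none, and the call is too close in 6; that count includes this pair. For one more pair from the class, the difference in the gas phase serves as the estimate in the conductor-like model of toluene, to within 0.8 kcal/mol eight times out of ten; the ranking is kept in 462 of 468 ranked pairs; the 0.4 kcal/mol of a difference compares with 2.3 kcal/mol for a reaction energy on its own: at least double; the accuracy of the continuum model is not what these counts test. The rule, applied to this pair, misses by 0.1 kcal/mol, within the 0.8 kcal/mol allowed; the ranking is the same both times: the 4-fluorophenyl member lies lower in the gas phase and in the conductor-like model of toluene.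

How often such an estimate holds was counted on some computed cases of the class; for further cases it may hold less often.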